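I start from the step as drawn: `[NH:8]=[NH:4].C/[N:7]=[CH:1]/C1CC1>>C[NH:7][CH2:1]C1CC1.[N:8]#[N:4]`. H8-C1 and H4-N7 have to form. H8-N8 and N4-H4 have to break. C1-N7 drops to a single bond. N8-N4 is drawn double on the left and triple on the right. Both hydrogens leave the nitrogen pair of `[NH:8]=[NH:4]` and land on the carbon and the nitrogen of the imine `C/[N:7]=[CH:1]/C1CC1`: the former H8 on C1, the former H4 on N7.

The step drawn here, read from left to right, is a transfer of two hydrogens from cis-diimide to an imine.

Now my questions. How high is the barrier of this step? In which kind of energy do I quote it? From which zero do I count it? One saddle point can carry several numbers, and I want each of them in its place.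

I fix the convention now: energies are given in electronic energy at ωB97M-V/def2-TZVP//B3LYP-D3(BJ)/def2-SVP in the gas phase, unless something else is named, and a barrier is counted from the separated molecules. I begin with a barrier in electronic energy above the separated molecules at ωB97M-V/def2-TZVP//B3LYP-D3(BJ)/def2-SVP in the gas phase that comes to 4.5 kcal/mol.

What does the zero-point term do to that number? It leaves me with a barrier in electronic energy with zero-point energy above the separated molecules at ωB97M-V/def2-TZVP//B3LYP-D3(BJ)/def2-SVP in the gas phase that comes to 3.4 kcal/mol. What does enthalpy make of it? I write down a barrier in enthalpy above the separated molecules at ωB97M-V/def2-TZVP//B3LYP-D3(BJ)/def2-SVP in the gas phase that comes to 2.4 kcal/mol. And free energy? Here I have a barrier in free energy (harmonic, 1 atm) above the separated molecules at ωB97M-V/def2-TZVP//B3LYP-D3(BJ)/def2-SVP in the gas phase that comes to 14.2 kcal/mol.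

The low modes are the next thing to treat. The treatment after Grimme gives each vibration an entropy between that of a harmonic oscillator and that of a free rotor, the softer the vibration the closer to the rotor, while zero-point energy and enthalpy stay harmonic. With it I get a barrier in free energy (low modes after Grimme, 1 atm) above the separated molecules at ωB97M-V/def2-TZVP//B3LYP-D3(BJ)/def2-SVP in the gas phase that comes to 14.5 kcal/mol.

The remaining setting is the standard state. Changing it gives me a barrier in free energy (harmonic, 1 M) above the separated molecules at ωB97M-V/def2-TZVP//B3LYP-D3(BJ)/def2-SVP in the gas phase that comes to 12.3 kcal/mol. Beside that I set a barrier in free energy (low modes after Grimme, 1 M) above the separated molecules at ωB97M-V/def2-TZVP//B3LYP-D3(BJ)/def2-SVP in the gas phase that comes to 12.6 kcal/mol.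

Now the zero. This step has two partners. How far apart do their two possible zeros lie? Counted from the complex of the two partners the barrier in electronic energy at B3LYP-D3(BJ)/def2-SVP in the gas phase is 12.9 kcal/mol higher than counted from the separated molecules. One caution: in a basis of this size each partner borrows the other's basis functions once the two are close, which lowers the complex and the transition state by a few kcal/mol against the separated molecules (basis-set superposition).

I begin again with a barrier in electronic energy above the complex of the two partners at ωB97M-V/def2-TZVP//B3LYP-D3(BJ)/def2-SVP in the gas phase that comes to 13.7 kcal/mol. For enthalpy I note a barrier in enthalpy above the complex of the two partners at ωB97M-V/def2-TZVP//B3LYP-D3(BJ)/def2-SVP in the gas phase that comes to 9.7 kcal/mol. For free energy I note a barrier in free energy (harmonic, 1 M) above the complex of the two partners at ωB97M-V/def2-TZVP//B3LYP-D3(BJ)/def2-SVP in the gas phase that comes to 12.6 kcal/mol.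

Where does the step lead? I reach a reaction energy of -57.5 kcal/mol in electronic energy between the minima at the two ends of the path at B3LYP-D3(BJ)/def2-SVP in the gas phase. I finish on a reaction energy of -63.5 kcal/mol in electronic energy between the minima at the two ends of the path at ωB97M-V/def2-TZVP//B3LYP-D3(BJ)/def2-SVP in the gas phase.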